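Every bond and every ring stays in place on both sides of the step in `CNCc1c[n:2](S(=O)(c2cccnc2)=[O:4])[c:9](-[c:6]2[cH:3]ccn[c:5]2[F:10])[c:7]1[Cl:8]`, molecule A, and in `CN1Cc2n[n:17]([S:16](=O)(c3ccccc3)=[O:18])[c:12](-[c:19]3[cH:13]ccc[c:14]3F)[c:11]2C1`, molecule B, and each step ends at a structure drawn like its start. Each shows the passage of two linked aromatic rings through a common plane. Molecule A joins a pyrrole ring to a pyridine ring, and molecule B joins a pyrazole ring to a benzene ring. Coordinates and energies were produced by OrbMol v2 (a neural network potential). The answer starts with the atoms flanking each moving bond, the ones that must slide past each other. Of the four atoms beside the axis of molecule A, N2 bears a sulfonyl group, C7 bears a chlorine, C5 bears a fluorine and C3 bears a hydrogen. Next to the axis of molecule B, N17 bears a sulfonyl group, C11 belongs to a fused ring, C14 bears a fluorine and C13 bears a hydrogen. Both sets share a sulfonyl group, a fluorine and a hydrogen, and they part ways at C7 and C11, where molecule A has a single halogen atom and molecule B has a ring with a methylated nitrogen. Each sulfur also holds a pair of oxygens, and one of these can swing toward the neighbouring ring hydrogen.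

Take molecule A first, whose pyridine nitrogen is bonded to C5. In the flat form of molecule A N2 lines up with C3, and C7 with C5. Where N2 of molecule A passes C3, the nearest approach is O4···H3 at 1.97 Å. Where C7 of molecule A passes C5, the nearest approach is Cl8···F10 at 2.66 Å. The twist about C9-C6 of molecule A goes from about 65° at the outset to 6° at the top and to about 60° at the finish. The dihedral angle N2-C9-C6-C5 of molecule A is 167° at the top. C9-C6 of molecule A goes from 1.47 Å at the outset to 1.48 Å at the top and to 1.47 Å at the finish. At the outset the angle C9-C6-C3 of molecule A is 123°, at the top 122°, at the finish 122°.

Molecule B follows, where the fused ring holds C11 and its benzene ring has no further group. Going through the plane brings N17 of molecule B past C13 and C11 past C14. The twist about C12-C19 of molecule B goes from about 55° at the outset to 3° at the top and to about 55° at the finish. N17-S16 of molecule B turns as well on the way. The potential was built to copy ωB97M-V/def2-TZVPD. At the top, where N17 of molecule B meets C13, O18···H13 is down to 2.30 Å.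

The measure is gas-phase electronic energy, from the starting form. The path of molecule A crosses a saddle point 21.1 kcal/mol above the start for molecule A, and the path of molecule B crosses a saddle point 8.5 kcal/mol above the start for molecule B. A single starting conformer stands behind each barrier. The step of molecule A ends 1.7 kcal/mol above its start, which leaves 19.4 kcal/mol for the reverse step of molecule A. One transition state was found per molecule, and others may exist. The end of molecule B lies 1.5 kcal/mol above the start. How far apart do the two barriers lie? From molecule B to molecule A the barrier goes up by 12.6 kcal/mol. Away from the moving bond, the sulfonyl group of molecule A holds a pyridine ring, that of molecule B holds a benzene ring, and the pyrrole ring of molecule A has a side chain ending in a methylated amine. These are different molecules, so a gap in barrier need not come from the axis alone.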